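`Clc1co[c:5]([N:3]=[N+:6]=[N-:2])[n:1]1`

What changes, atom by atom, when this azide on its ring reacts? The azide group sits on C5, a ring carbon that also carries the ring oxygen and N1, and the carbon neighbouring N1 bears a chlorine: `Clc1co[c:5]([N:3]=[N+:6]=[N-:2])[n:1]1>>Clc1co[c:5]2[n:3][n:6][n:2][n:1]12`.

The step drawn here, read from left to right, is an azide-tetrazole ring closure.

The left side is one molecule, a chlorine-bearing oxazole, a five-membered ring of C5, N1, two further carbons and an oxygen. Its azide chain runs from C5 through N3 and N6 to N2, with a formal plus charge on N6 and a formal minus charge on N2. The right side is a fused bicycle: the oxazole ring shares C5 and N1 with a second five-membered ring, the tetrazole, which also holds N3, N6 and N2. The one new bond is N1-N2, and it joins the end of the chain to the ring nitrogen. No bond is lost. C5-N1 and N3-N6 drop to single bonds, and C5-N3 gains double-bond character. N1 carries three bonds on the right side, to C5, N2 and the chlorine-bearing carbon. The product has no formal charges.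

By reaction energy is meant the difference between the reactant and the product, each at its lowest located minimum; all energies are electronic energies in the gas phase; the geometries come from B3LYP-D3(BJ)/def2-SVP and stay the same at both levels. At B3LYP-D3(BJ)/def2-SVP this step's reaction energy is 19.4 kcal/mol; at ωB97M-V/def2-TZVP it is 13.3 kcal/mol: the reaction energy shifts by -6.1 kcal/mol. For this class (401 counted steps), the median shift is -5.7 kcal/mol and eight of ten fall between -6.2 kcal/mol and -5.1 kcal/mol; this step is among those counted and lies inside that span. On a further step of the class, the reaction energy at ωB97M-V/def2-TZVP is estimated as the one at B3LYP-D3(BJ)/def2-SVP less 5.7 kcal/mol; the margin is 0.6 kcal/mol (how far the span above reaches from its median); such a margin covers the move from one level to the other and says nothing of the error left at the second. Worked on this step, 19.4 kcal/mol less 5.7 kcal/mol makes 13.7 kcal/mol; the calculation at ωB97M-V/def2-TZVP has 13.3 kcal/mol; 0.4 kcal/mol apart, inside the margin.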